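Start with the drawing on the board: `C[C@@H:6]1[CH:8]=[C:7](c2ccc(Cl)cc2)[CH2:1][S:9]1(=O)=O`. The ring has five members, and one of them is a sulfur atom carrying two oxygens. That sulfur is S9. Which carbons hold it? On one side stands C6, which carries a methyl group and one hydrogen; on the other stands C1, a plain methylene carbon. Next to C1 you find C7, which bears a para-chlorophenyl group, and next to C6 you find C8, which bears one hydrogen. C7 and C8 share the double bond of the ring.

What has to happen for sulfur dioxide to leave? C6-S9 breaks and C1-S9 breaks. C6-C8 rises to a double bond, C7-C1 rises to a double bond, and C8-C7 drops to a single bond. What stays behind is an open chain with the aryl group on C7.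

Where, then, is the fork? The bonds are the same on both paths; the name differs. The E-alkene path runs `C[C@@H:6]1[CH:8]=[C:7](c2ccc(Cl)cc2)[CH2:1][S:9]1(=O)=O>>C/[CH:6]=[CH:8]/[C:7](c1ccc(Cl)cc1)=[CH2:1].O=[S:9]=O`. The Z-alkene path runs `C[C@H:6]1[CH:8]=[C:7](c2ccc(Cl)cc2)[CH2:1][S:9]1(=O)=O>>C/[CH:6]=[CH:8]\[C:7](c1ccc(Cl)cc1)=[CH2:1].O=[S:9]=O`, from the mirror-image ring, with the opposite handedness drawn at C6. The handedness drawn is arbitrary: either enantiomer can take either path. Look at the new C6-C8 double bond in the products: in the E-alkene the methyl group and C7 lie on opposite sides of it, in the Z-alkene on the same side.

That leaves you three questions. How far have C6-S9 and C1-S9 stretched at each transition state? How high is each barrier? And in what do the two transition states differ?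

Take the E-alkene path. Its transition state has 2.48 Å for C6-S9 and 2.09 Å for C1-S9 at the E-alkene transition state. How far have these bonds come? You need a measure for that, and here the bond orders are of Wiberg's kind, in the IAO basis, at B3LYP-D3(BJ)/def2-SVP. On average the two breaking bonds stand at 50% of their change in bond order at the E-alkene transition state. Which of the two has gone further? C6-S9 is further along than C1-S9 at the E-alkene transition state.

Now the Z-alkene path, asked the same way. Its transition state has 2.52 Å for C6-S9 and 2.16 Å for C1-S9 at the Z-alkene transition state. On average the two breaking bonds stand at 56% of their change in bond order. And between its two bonds, C6-S9 is further along than C1-S9 at the Z-alkene transition state.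

On to the energies. Unless something else is named, an energy here is an electronic energy at ωB97M-V/def2-TZVP on geometries from B3LYP-D3(BJ)/def2-SVP in the gas phase, and a barrier is counted from the reactant at its lowest located minimum. Put the two paths side by side: from the Z-alkene path to the E-alkene path the barrier in electronic energy above the reactant at its lowest located minimum at ωB97M-V/def2-TZVP//B3LYP-D3(BJ)/def2-SVP in the gas phase goes down by 5.9 kcal/mol, from 38.3 kcal/mol to 32.4 kcal/mol. For this pair, the E-alkene path is favoured over the Z-alkene path, of the paths computed. What do the energies at the geometry's own level give? The barrier in electronic energy above the reactant at its lowest located minimum at B3LYP-D3(BJ)/def2-SVP in the gas phase on the E-alkene path, 19.3 kcal/mol, is lower than that on the Z-alkene path, 23.8 kcal/mol. And the products, relaxed and apart? The reaction energy in electronic energy between the separate, relaxed molecules of the two sides at ωB97M-V/def2-TZVP//B3LYP-D3(BJ)/def2-SVP in the gas phase on the Z-alkene path, 20.5 kcal/mol, is higher than that on the E-alkene path, 18.1 kcal/mol.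

Back to the saddle points now, one question at a time. Where along the path do they stand? The transition state is central in both paths. How much bond change has each one made? The mean share of their change in bond order that the two breaking bonds have made at the Z-alkene transition state, 56%, is larger than that at the E-alkene transition state, 50%. How evenly do the two breaks run? The synchronicity at the Z-alkene transition state, 0.80, is larger than that at the E-alkene transition state, 0.74. Look at the methyl-bearing end of the ring, at C6: C6-S9 at the Z-alkene transition state, 2.52 Å, is longer than that bond at the E-alkene transition state, 2.48 Å. Then the methylene end, at C1: C1-S9 at the E-alkene transition state, 2.09 Å, is shorter than that bond at the Z-alkene transition state, 2.16 Å.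

Does the C1-S9 distance at the transition state go along with the barrier?

In this pair the lower barrier in electronic energy above the reactant at its lowest located minimum at ωB97M-V/def2-TZVP//B3LYP-D3(BJ)/def2-SVP in the gas phase goes with the shorter C1-S9 distance at the transition state.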